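`CC[C:5]#[N+:8][CH2-:1].C[C:4](C)=[CH:2][N+](=O)[O-]>>CC[C:5]1=[N:8][CH2:1][C@@H:2]([N+](=O)[O-])[C:4]1(C)C`

`CC[C:5]#[N+:8][CH2-:1].C[C:4](C)=[CH:2]C(F)(F)F>>CC[C:5]1=[N:8][CH2:1][C@@H:2](C(F)(F)F)[C:4]1(C)C`

Taken from left to right as drawn, each of the two reactions is a 1,3-dipolar cycloaddition of a nitrile ylide to an alkene.

Common to both reactions is the nitrile ylide on the left-hand side: its methylene end C1 carries a formal negative charge and is bonded to N8, which carries a formal positive charge and is joined by a triple bond to C5, and C5 bears an ethyl group. Common too is the frame of the alkene: C4 bears two methyl groups and is doubly bonded to C2, and C2 bears one hydrogen. On the right-hand side of each reaction stands one molecule, with a five-membered ring of C5, N8, C1, C2 and C4. This ring has two bonds that the left-hand side lacks: C5-C4 and C1-C2. No pair of atoms bonded on the left-hand side is parted on the right-hand side. C4-C2 drops to a single bond, the carbon-nitrogen triple bond stands as a double bond in the ring, and the formal charges on C1 and N8 are gone. The one group that is changed is on C2: a nitro group in the nitro member, a trifluoromethyl group in the trifluoromethyl member. On both sides it is bonded directly to C2, an atom whose bonds change, and on the right-hand side C2 is the ring atom between C1 and C4.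

Lower means more negative or less positive, and a lower member is named only where the two differ by more than 1.0 kcal/mol; the four reaction energies are electronic energies, computed for the gas phase; a reaction energy is, for both members, the difference between the separate, relaxed molecules of the two sides, left-hand side subtracted from right-hand side; reactants and products keep the structures optimised at B3LYP-D3(BJ)/def2-SVP, at whichever level their energy is computed.

The nitro member's reaction energy at B3LYP-D3(BJ)/def2-SVP amounts to -70.5 kcal/mol, the trifluoromethyl member's to -72.2 kcal/mol: the trifluoromethyl member is lower in reaction energy by 1.7 kcal/mol.

Taken at ωB97M-V/def2-TZVP, the reaction energy is -78.5 kcal/mol in the nitro member's case and -78.4 kcal/mol in the trifluoromethyl member's: a difference of 0.1 kcal/mol, too close to call.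

The difference, the trifluoromethyl member's reaction energy less the nitro member's, is what a formal exchange would cost or give: the trifluoromethyl member's reaction forwards together with the nitro member's backwards.

On going from B3LYP-D3(BJ)/def2-SVP to ωB97M-V/def2-TZVP the reaction energy of the nitro member shifts by -8.0 kcal/mol, the one of the trifluoromethyl member by -6.2 kcal/mol; with its sign, the difference is -1.7 kcal/mol before and +0.1 kcal/mol after the change, 1.8 kcal/mol apart.

Within the class (328 counted pairs from 315 reactions), one reaction energy shifts by 6.4 kcal/mol and a pair's difference by 0.5 kcal/mol (median sizes); in eight pairs out of ten the difference changes by 1.1 kcal/mol at most; of 225 pairs with a lower member at B3LYP-D3(BJ)/def2-SVP, that member is still the lower at ωB97M-V/def2-TZVP in 201, the other one in none, and the call is too close in 24; the pairs counted for the class include this pair.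

In the case of one more pair from this class, estimate the difference at ωB97M-V/def2-TZVP by the one at B3LYP-D3(BJ)/def2-SVP; eight times out of ten the two lie within 1.1 kcal/mol; the lower member stays the lower in 201 of 225 pairs that can be ranked; a difference changes by 0.5 kcal/mol in the median, a reaction energy on its own shifts by 6.4 kcal/mol: at least twice as much; the 1.1 kcal/mol reflects how the differences scatter, not how accurate either level is.

For this pair the rule is off by 1.8 kcal/mol, a miss outside the 1.1 kcal/mol that covers eight pairs in ten; and a ranking is possible at B3LYP-D3(BJ)/def2-SVP (the trifluoromethyl member lower) but not at ωB97M-V/def2-TZVP.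

How often such an estimate holds was counted on some computed cases of the class; for further cases it may hold less often.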